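`C1CC([C@@H:6]([F:1])[CH2:9][SiH3:8])C1`

Fluorine F1 sits on C6, and the silyl group with Si8 sits on the neighbouring carbon C9, in the starting material `C1CC([C@@H:6]([F:1])[CH2:9][SiH3:8])C1`. The product side has two molecules, `[F:1][SiH3:8]` and `C1CC([CH:6]=[CH2:9])C1`. The step drawn here, read from left to right, is a four-centre beta-elimination of a 2-substituted ethylsilane.

On the left, C6 is a stereocentre as drawn, bearing one hydrogen and a cyclobutyl group beside F1 and C9. C9 is a methylene carbon, and Si8 bears three hydrogens. On the right, the first molecule is fluorosilane, in which F1 now stands on Si8. The second is vinylcyclobutane: C6 is the alkene carbon bearing the ring, and C9 is the methylene end. The new bond on the product side is Si8-F1, which joins two atoms that sat on different carbons in the starting material. Two bonds are gone: C6-F1 and Si8-C9. C9-C6, drawn single on the left, rises to a double bond. C6 carries no stereocentre on the right, since an alkene carbon has only three neighbours.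

Each reaction energy is the difference between the separate, relaxed molecules of the two sides: what the product side has, less what the reactant side has; a single level serves throughout, B3LYP-D3(BJ)/def2-SVP in the gas phase, for geometries and harmonic frequencies too; throughout this class one molecule becomes two. This step has an electronic reaction energy of -4.5 kcal/mol; with zero-point energy it stands at -6.9 kcal/mol: a correction of -2.4 kcal/mol. Splitting one molecule into two turns some vibrations into free motion; each vibration holds zero-point energy even at absolute zero, and the product side carries less of that energy. Taking every class together, over 8,144 computed steps in which one molecule becomes two, none larger than 24 non-hydrogen atoms, the corrections centre on a median of -3.8 kcal/mol, with four in five between -5.0 kcal/mol and -2.4 kcal/mol; so a step of no known class is estimated by its electronic reaction energy less 3.8 kcal/mol, with 1.4 kcal/mol as the margin. In this class by itself 158 steps are counted: a median correction of -2.2 kcal/mol, with four in five from -3.1 kcal/mol to -1.8 kcal/mol; the step told here stands inside that range. The reaction energy with zero-point energy of a further step of this class is estimated by its electronic reaction energy less 2.2 kcal/mol, the margin being 0.9 kcal/mol, that range's farthest reach from its median; a margin here is on the correction alone, not on the reaction energy's own accuracy. The coarser rule, worked on this step, gives -8.3 kcal/mol where the calculation has -6.9 kcal/mol: 1.4 kcal/mol apart, inside the coarser rule's margin of 1.4 kcal/mol. By the class's median, -4.5 kcal/mol less 2.2 kcal/mol, the estimate for this step is -6.7 kcal/mol: a gap of 0.2 kcal/mol to the computed -6.9 kcal/mol, inside the class's margin of 0.9 kcal/mol; here the class's rule comes nearer.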